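`CC(=O)/[CH:9]=[N+:2](/C)[O-:8].FC(F)(F)C(F)(F)[CH:3]=[CH2:4]`

C9 carries an acetyl group and a hydrogen, and a double bond joins it to N2. N2 carries the formal plus charge, a methyl group and O8, which carries the formal minus charge. In the other molecule, C4 is a bare methylene end, double-bonded to C3, and C3 holds a hydrogen and the pentafluoroethyl group.

What do these two molecules do? The step as drawn is `CC(=O)/[CH:9]=[N+:2](/C)[O-:8].FC(F)(F)C(F)(F)[CH:3]=[CH2:4]>>CC(=O)[C@H:9]1[N:2](C)[O:8][C@@H:3](C(F)(F)C(F)(F)F)[CH2:4]1`.

As drawn, from left to right, this step is a 1,3-dipolar cycloaddition of a nitrone to an alkene.

Two bonds form, C9-C4 and O8-C3, and the product is a ring of five atoms: C9, N2, O8, C3 and C4. C9-N2 drops to a single bond, and so does C4-C3. The transition state in question is exo, with the acetyl carbonyl group s-trans to the C9-N2 double bond.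

What would one foresee from the structures alone? The forecaster reasoned that the acetyl group on C9 would pull electron density from the dipole. The forecaster expected the fluorinated group on C3 to make the alkene a poor electron donor. Neither frontier-orbital pairing should then be strong. The forecaster concluded that the barrier would be somewhat above that of a plain hydrocarbon alkene.

For the energy of the whole step, the forecaster reasoned that two pi bonds would be traded for two sigma bonds and a ring. It expected the nitrone to lose its dipolar stabilisation as well. The step should then run downhill in electronic energy. It assumed that the acetyl and fluorinated groups would not change that much.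

How high is the barrier? Here, what follows is electronic energy at ωB97M-V/def2-TZVP on geometries from B3LYP-D3(BJ)/def2-SVP in the gas phase, with each barrier counted from the separated molecules, wherever nothing else is named. The calculation finds a barrier of 12.2 kcal/mol above the separated molecules, in electronic energy at ωB97M-V/def2-TZVP//B3LYP-D3(BJ)/def2-SVP in the gas phase. The blind forecast of 14.0 kcal/mol for the barrier in electronic energy above the separated molecules at ωB97M-V/def2-TZVP//B3LYP-D3(BJ)/def2-SVP in the gas phase came out 1.8 kcal/mol too high, which counts as a hit.

Does that figure depend on the kind of energy? Zero-point energy comes first, and with it stands a barrier of 13.4 kcal/mol above the separated molecules, in electronic energy with zero-point energy at ωB97M-V/def2-TZVP//B3LYP-D3(BJ)/def2-SVP in the gas phase.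

The enthalpy of activation is the difference in enthalpy between the saddle point and the starting molecules, the heat taken up in reaching the saddle point at constant pressure. Its value is a barrier of 12.8 kcal/mol above the separated molecules, in enthalpy at ωB97M-V/def2-TZVP//B3LYP-D3(BJ)/def2-SVP in the gas phase.

Free energy is the next kind, and its first figure is a barrier of 27.3 kcal/mol above the separated molecules, in free energy (harmonic, 1 atm) at ωB97M-V/def2-TZVP//B3LYP-D3(BJ)/def2-SVP in the gas phase. The low modes then enter, with a barrier of 27.9 kcal/mol above the separated molecules, in free energy (low modes after Grimme, 1 atm) at ωB97M-V/def2-TZVP//B3LYP-D3(BJ)/def2-SVP in the gas phase. The standard state is the remaining choice, and it brings a barrier of 25.4 kcal/mol above the separated molecules, in free energy (harmonic, 1 M) at ωB97M-V/def2-TZVP//B3LYP-D3(BJ)/def2-SVP in the gas phase beside a barrier of 26.0 kcal/mol above the separated molecules, in free energy (low modes after Grimme, 1 M) at ωB97M-V/def2-TZVP//B3LYP-D3(BJ)/def2-SVP in the gas phase.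

From where is the climb counted? So far the zero has been the pair of separated molecules. The two partners also meet in a complex, the minimum at the reactant end of the path. That minimum gives a barrier of 15.2 kcal/mol above the complex of the two partners, in electronic energy at ωB97M-V/def2-TZVP//B3LYP-D3(BJ)/def2-SVP in the gas phase. Its free-energy counterpart is a barrier of 17.4 kcal/mol above the complex of the two partners, in free energy (low modes after Grimme, 1 M) at ωB97M-V/def2-TZVP//B3LYP-D3(BJ)/def2-SVP in the gas phase.

Where does the step lead? It ends in a reaction energy that comes to -34.3 kcal/mol between the separate, relaxed molecules of the two sides, in electronic energy at ωB97M-V/def2-TZVP//B3LYP-D3(BJ)/def2-SVP in the gas phase. The blind forecast of -25.0 kcal/mol for the reaction energy in electronic energy between the separate, relaxed molecules of the two sides at ωB97M-V/def2-TZVP//B3LYP-D3(BJ)/def2-SVP in the gas phase came out 9.3 kcal/mol too high. The path itself shows a reaction energy that comes to -31.3 kcal/mol between the minima at the two ends of the path, in electronic energy at ωB97M-V/def2-TZVP//B3LYP-D3(BJ)/def2-SVP in the gas phase. The other functional returns a reaction energy that comes to -24.1 kcal/mol between the minima at the two ends of the path, in electronic energy at B3LYP-D3(BJ)/def2-SVP in the gas phase.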